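How high is the barrier of this step, and how much does that number depend on the level of theory?

Begin with the ring of atoms in which the bonds change, the ring of the reacting atoms at the saddle point of `FC(F)(F)/[CH:7]=[CH:1]/[CH:3]=[CH2:9].CO/[CH:6]=[CH:4]/C=O>>CO[C@@H:6]1[C@@H:7](C(F)(F)F)[CH:1]=[CH:3][CH2:9][C@H:4]1C=O`: six atoms, running C9, C3, C1, C7, C6, C4 and back to C9. As drawn, from left to right, this step is a Diels-Alder reaction.

Now read the structures. C9 is the methylene end of the chain, and C7 carries the trifluoromethyl group. In the partner, C6 carries the methoxy group and C4 the formyl group. C9-C4 and C7-C6 are the two new bonds. C1-C7, C9-C3 and C4-C6 each drop to a single bond, and C3-C1 rises to a double bond. The saddle point in question is endo, with the formyl group s-cis to the C4-C6 double bond.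

The saddle point and the minima on both sides were optimised at B3LYP-D3(BJ)/def2-SVP, and every other level here is a single point on those geometries. That leaves three open questions. How high is the barrier at the geometry's own level? What do the other levels give for this saddle point? How far, and in which direction, does each stand from the first value?

An energy is needed now. Here the level is B3LYP-D3(BJ)/def2-SVP in the gas phase, energies are told in electronic energy and a barrier is measured from the separated molecules, save where something else is named.

For the saddle point as optimised, the calculation gives a barrier of 18.5 kcal/mol in electronic energy above the separated molecules at B3LYP-D3(BJ)/def2-SVP in the gas phase. Change the basis set on those same geometries, and the result is a barrier of 18.5 kcal/mol in electronic energy above the separated molecules at B3LYP-D3(BJ)/6-31G(d)//B3LYP-D3(BJ)/def2-SVP in the gas phase. The next basis set brings a barrier of 25.0 kcal/mol in electronic energy above the separated molecules at B3LYP-D3(BJ)/def2-TZVP//B3LYP-D3(BJ)/def2-SVP in the gas phase. Two other functionals remain. One of them gives a barrier of 25.4 kcal/mol in electronic energy above the separated molecules at M06-2X/def2-TZVP//B3LYP-D3(BJ)/def2-SVP in the gas phase, and the other gives a barrier of 22.0 kcal/mol in electronic energy above the separated molecules at PBE0-D3(BJ)/def2-TZVP//B3LYP-D3(BJ)/def2-SVP in the gas phase.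

Now the reaction energies, in the same order of levels. The geometry's own level has a reaction energy that comes to -35.7 kcal/mol in electronic energy between the separate, relaxed molecules of the two sides at B3LYP-D3(BJ)/def2-SVP in the gas phase. The two basis sets that come next have a reaction energy that comes to -35.3 kcal/mol in electronic energy between the separate, relaxed molecules of the two sides at B3LYP-D3(BJ)/6-31G(d)//B3LYP-D3(BJ)/def2-SVP in the gas phase and a reaction energy that comes to -25.5 kcal/mol in electronic energy between the separate, relaxed molecules of the two sides at B3LYP-D3(BJ)/def2-TZVP//B3LYP-D3(BJ)/def2-SVP in the gas phase. The two other functionals have a reaction energy that comes to -35.0 kcal/mol in electronic energy between the separate, relaxed molecules of the two sides at M06-2X/def2-TZVP//B3LYP-D3(BJ)/def2-SVP in the gas phase and a reaction energy that comes to -36.6 kcal/mol in electronic energy between the separate, relaxed molecules of the two sides at PBE0-D3(BJ)/def2-TZVP//B3LYP-D3(BJ)/def2-SVP in the gas phase.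

That brings us to the third question, with the barriers taken one level at a time. Begin with the basis sets: set against B3LYP-D3(BJ)/def2-SVP, B3LYP-D3(BJ)/6-31G(d)//B3LYP-D3(BJ)/def2-SVP moves the barrier, counted from the separated molecules, by 0.0 kcal/mol: the two values count as about the same; both barriers are in electronic energy in the gas phase. The second basis set is next: set against B3LYP-D3(BJ)/def2-SVP, B3LYP-D3(BJ)/def2-TZVP//B3LYP-D3(BJ)/def2-SVP raises the barrier, counted from the separated molecules, by 6.5 kcal/mol; both barriers are in electronic energy in the gas phase. Then come the other functionals: set against B3LYP-D3(BJ)/def2-SVP, M06-2X/def2-TZVP//B3LYP-D3(BJ)/def2-SVP raises the barrier, counted from the separated molecules, by 6.9 kcal/mol; both barriers are in electronic energy in the gas phase. The remaining level completes the series: set against B3LYP-D3(BJ)/def2-SVP, PBE0-D3(BJ)/def2-TZVP//B3LYP-D3(BJ)/def2-SVP raises the barrier, counted from the separated molecules, by 3.5 kcal/mol; both barriers are in electronic energy in the gas phase.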